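Which bonds have to be made and broken in `Fc1cc(F)cc([C:4]#[N+:8][CH-:1][C:9]2=[C:2]([CH3:3])CCC2)c1>>Fc1cc(F)cc(/[CH:4]=[N:8]/[CH:1]=[C:9]2/CCC[C:2]2=[CH2:3])c1`? You have to form H3-C4 and you have to break H3-C3. The step drawn here, read from left to right, is a [1,6] shift of hydrogen from a methyl group, cis to the dipole on the far carbon of the vinyl group, to the nitrile carbon of a C-vinyl nitrile ylide, giving a 2-azatriene.

What do you have on the left? The reactant is the ylide, neutral overall, with a formal plus charge on N8 and a formal minus charge on C1. C1 bears one hydrogen and is bonded to N8 and to C9. N8 carries a triple bond to C4, and C4 bears a phenyl ring with a fluorine at each of its two meta positions. C9 and C2 share a double bond inside a five-membered carbocycle, whose other three ring atoms are methylene groups. C2 bears the methyl carbon C3, and H3 is one of the three hydrogens on C3.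

And on the right? The product is the azatriene, with no formal charges: a chain of six atoms, C3, C2, C9, C1, N8 and C4, that carries three double bonds. H3 passes from C3 to C4. C4 now bears the former H3 and the aryl ring, and has a double bond to N8. C3 is a methylene end with two hydrogens, and C3-C2 rises to a double bond outside the ring. C9-C1 rises to a double bond as well, and C2-C9 drops to a single bond.

Electronic energies in the gas phase are used throughout; by reaction energy is meant the difference between the reactant and the product, each at its lowest located minimum; both levels are run on one set of geometries, from B3LYP-D3(BJ)/def2-SVP. This step's reaction energy reads -22.6 kcal/mol at B3LYP-D3(BJ)/def2-SVP and -25.3 kcal/mol at ωB97M-V/def2-TZVP; that is a shift of -2.7 kcal/mol. In this class, with 166 steps counted, the shift has its median at -4.0 kcal/mol; -5.5 kcal/mol to -2.6 kcal/mol holds eight of ten; this step, one of those counted, lies inside that span. For a further step of this class, take 4.0 kcal/mol off its reaction energy at B3LYP-D3(BJ)/def2-SVP to estimate the one at ωB97M-V/def2-TZVP, give or take 1.5 kcal/mol, that span's farthest reach from its median; the margin tells how well the one level can stand in for the other in this class, not how accurate either is. For this step the rule yields -22.6 kcal/mol less 4.0 kcal/mol, that is -26.6 kcal/mol; the value computed at ωB97M-V/def2-TZVP is -25.3 kcal/mol; the difference, 1.3 kcal/mol, is inside the margin; taken over unchanged, the value at B3LYP-D3(BJ)/def2-SVP would lie 2.7 kcal/mol from the one at ωB97M-V/def2-TZVP.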